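Note to self on what sits where. The dipole `CC(=O)[C:4]#[N+:2][O-:1]` carries an acetyl group on C4, and C4 is joined to N2, which bears O1. The alkyne `[CH:8]#[C:3]C(F)(F)F` has a trifluoromethyl group on C3 and only a hydrogen on C8. The product `CC(=O)[c:4]1[n:2][o:1][cH:8][c:3]1C(F)(F)F` is a ring of five atoms, with the acetyl and the trifluoromethyl groups on neighbouring ring carbons. C4-C3 forms and O1-C8 forms in the same step. At the transition state the reacting atoms form a ring of five.

The blind forecast next. The forecaster reasoned that two pi bonds are traded for two sigma bonds, and it reasoned that the new ring brings extra stabilisation on top. The reaction energy was therefore expected to be strongly negative. For the barrier, the forecaster argued that both substituents pull electrons away, so that neither orbital pairing should be especially good. The forecaster thought that this orientation is the less natural one for a terminal alkyne, which should push the barrier up. Against that, the forecaster judged the dipole to be reactive, with a low intrinsic barrier.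

Convention before any energy: energies are given in electronic energy at ωB97M-V/def2-TZVP//B3LYP-D3(BJ)/def2-SVP in the gas phase, unless something else is named, and a barrier is counted from the separated molecules. For the saddle point the calculation gives a barrier of 12.9 kcal/mol in electronic energy above the separated molecules at ωB97M-V/def2-TZVP//B3LYP-D3(BJ)/def2-SVP in the gas phase. On the height of the climb: the blind forecast of 15.0 kcal/mol for the barrier in electronic energy above the separated molecules at ωB97M-V/def2-TZVP//B3LYP-D3(BJ)/def2-SVP in the gas phase lies 2.1 kcal/mol over the calculated value. The product side comes out with a reaction energy of -90.8 kcal/mol in electronic energy between the separate, relaxed molecules of the two sides at ωB97M-V/def2-TZVP//B3LYP-D3(BJ)/def2-SVP in the gas phase. The blind forecast of -65.0 kcal/mol for the reaction energy in electronic energy between the separate, relaxed molecules of the two sides at ωB97M-V/def2-TZVP//B3LYP-D3(BJ)/def2-SVP in the gas phase lies 25.8 kcal/mol over the calculated value.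

Now the starting point of the count. The two partners form a complex on the way in, and counting from it yields a barrier of 17.3 kcal/mol in electronic energy above the complex of the two partners at ωB97M-V/def2-TZVP//B3LYP-D3(BJ)/def2-SVP in the gas phase. At the geometry's own level, counted from the complex of the two partners the barrier in electronic energy at B3LYP-D3(BJ)/def2-SVP in the gas phase is 6.9 kcal/mol higher than counted from the separated molecules. One caution: in a basis of this size each partner borrows the other's basis functions once the two are close, which lowers the complex and the transition state by a few kcal/mol against the separated molecules (basis-set superposition).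

Then the level of theory, same geometries throughout: the barrier in electronic energy above the separated molecules in the gas phase, always with the saddle point and the minima on both sides as optimised at B3LYP-D3(BJ)/def2-SVP, comes to 7.9 kcal/mol at B3LYP-D3(BJ)/def2-SVP, 16.0 kcal/mol at M06-2X/def2-TZVP, 11.7 kcal/mol at ωB97X-D/def2-SVP, 15.6 kcal/mol at ωB97X-D/def2-TZVP and 12.9 kcal/mol at ωB97M-V/def2-TZVP. As shifts: set against B3LYP-D3(BJ)/def2-SVP, ωB97X-D/def2-SVP//B3LYP-D3(BJ)/def2-SVP raises the barrier, counted from the separated molecules, by 3.8 kcal/mol, both in electronic energy in the gas phase. With the other basis, set against B3LYP-D3(BJ)/def2-SVP, ωB97X-D/def2-TZVP//B3LYP-D3(BJ)/def2-SVP raises the barrier, counted from the separated molecules, by 7.7 kcal/mol, both in electronic energy in the gas phase. Finally, set against B3LYP-D3(BJ)/def2-SVP, M06-2X/def2-TZVP//B3LYP-D3(BJ)/def2-SVP raises the barrier, counted from the separated molecules, by 8.1 kcal/mol, both in electronic energy in the gas phase.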